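`C[CH:7]=[N+:6]=[N-:4].COC[C:3]#[N:9]`

You have two bonds to make here, C7-C3 and N4-N9; read them off the reaction as drawn: `C[CH:7]=[N+:6]=[N-:4].COC[C:3]#[N:9]>>COC[C:3]1=[N:9][N:4]=[N:6][C@H:7]1C`. The step drawn here, read from left to right, is a 1,3-dipolar cycloaddition of a diazo compound to a nitrile. What are the partners? On the left stands diazoethane, `C[CH:7]=[N+:6]=[N-:4]`, a chain of C7, N6 and N4, with a formal plus charge on N6 and a formal minus charge on N4. C7 carries a methyl group and one hydrogen. Beside it stands methoxyacetonitrile, `COC[C:3]#[N:9]`, whose cyano group is C3 and N9, with a methoxymethyl group on C3. And on the right? The product `COC[C:3]1=[N:9][N:4]=[N:6][C@H:7]1C` is an uncharged five-membered ring running C3, N9, N4, N6, C7, and C7 is a stereocentre as drawn. What breaks? No link between two atoms is cut: C7-N6 drops to a single bond, and C3-N9, a triple bond on the left, is a double bond on the right. The energies are electronic, in the gas phase; each reaction energy is taken between the separate, relaxed molecules of the two sides; both levels are run on one set of geometries, from B3LYP-D3(BJ)/def2-SVP. At B3LYP-D3(BJ)/def2-SVP this step's reaction energy is -16.0 kcal/mol; at ωB97M-V/def2-TZVP it is -19.6 kcal/mol: a shift of -3.6 kcal/mol. Within the class, over 63 counted steps, the shift has its median at -2.8 kcal/mol; -4.2 kcal/mol to -0.4 kcal/mol holds eight of ten; this step is among those counted and lies inside that span. For a further step in this class, the reaction energy at ωB97M-V/def2-TZVP is estimated as the one at B3LYP-D3(BJ)/def2-SVP less 2.8 kcal/mol, usually to within 2.4 kcal/mol, that span's farthest reach from its median; that margin is on the change of level alone. For this step the rule yields -16.0 kcal/mol less 2.8 kcal/mol, that is -18.8 kcal/mol, against -19.6 kcal/mol at ωB97M-V/def2-TZVP; 0.8 kcal/mol apart, inside the margin.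

How often such an estimate holds was counted on some computed cases of the class; for further cases it may hold less often.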